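`CC(C)C[C:4]([C:1](C)=[O:7])=[C:5]=[O:3].C[CH:2]=[O:8]`

On the first partner, C4 carries an isobutyl group and is bonded to two further carbons. One is the ketene carbon C5, doubly bonded to O3. The other is the acetyl carbon C1, which bears a methyl group and is doubly bonded to O7. On the second partner, the aldehyde carbon C2 bears a methyl group and a hydrogen and is doubly bonded to O8. The reaction as drawn is `CC(C)C[C:4]([C:1](C)=[O:7])=[C:5]=[O:3].C[CH:2]=[O:8]>>CC(C)C[C:4]1=[C:1](C)[O:7][C@@H:2](C)[O:8][C:5]1=[O:3]`. As drawn, from left to right, this step is a [4+2] cycloaddition of an alpha-oxoketene with a carbonyl compound to a 1,3-dioxin-4-one. The product holds a six-membered ring. The bonds that form are O7-C2 and C5-O8. In the drawing C1-C4 rises to a double bond, while O7-C1, C4-C5 and C2-O8 each drop to a single bond.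

The forecaster reasoned that C5 would be the decisive site, a strongly electrophilic carbon between two cumulated double bonds. The forecaster expected the lone pair of O8 to reach toward C5 first, so that C2 would become oxocarbenium-like. Only then should O7 close on C2. The forecaster pictured O7 as gaining nucleophilicity while the acetyl group was pushed toward an enolate. The forecaster argued that lone pairs at both oxygen ends would keep the geometric reorganization small, and that the aldehyde would be only a modest electrophile. The forecaster inferred a value for the barrier from these two points. The transition state should be early, and the forecaster judged that the second bond would close only beyond the barrier. On this picture the path should run in two stages through one transition state.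

Barriers are counted from the complex of the two partners; unless something else is named they are given in electronic energy, in the gas phase, at B3LYP-D3(BJ)/def2-SVP. By bond order is meant the Wiberg bond order in the IAO basis, by charge the IAO charge. The atoms to watch along the path are O7 with C2 and C5 with O8. 2% into the stretch of the path in which the bonds change, the electronic energy at B3LYP-D3(BJ)/def2-SVP in the gas phase stands at 7.1 kcal/mol above the complex of the two partners; O7-C2 is 2.46 Å long (bond order 0.05), C5-O8 is 2.41 Å long (0.07).

Where does the transition state lie? The transition state lies at 34% of the stretch of the path in which the bonds change. The calculation gives a barrier of 8.5 kcal/mol in electronic energy above the complex of the two partners at B3LYP-D3(BJ)/def2-SVP in the gas phase. Beside it stands a barrier of 11.9 kcal/mol in electronic energy above the complex of the two partners at ωB97M-V/def2-TZVP//B3LYP-D3(BJ)/def2-SVP in the gas phase. On the height of the saddle point, the blind forecast of 12.0 kcal/mol for the barrier in electronic energy above the complex of the two partners at B3LYP-D3(BJ)/def2-SVP in the gas phase came out 3.5 kcal/mol too high. The blind forecast that the transition state would be early holds: judged by how far the bond changes have come, the transition state is early. As to the shape of the profile, the forecast that the path would run in two stages does not hold: the path runs in one stage.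

Do the two new bonds change together or one after the other? The forecast that C5-O8 would change before O7-C2 along the path stays open: the calculation does not settle it. C5-O8 is half changed at 60% of the stretch of the path in which the bonds change; O7-C2 is half changed at 65% of that stretch.

Attention then returns to O7-C2 and C5-O8. 98% into the stretch of the path in which the bonds change, the electronic energy at B3LYP-D3(BJ)/def2-SVP in the gas phase stands at 20.4 kcal/mol below the complex of the two partners; O7-C2 is 1.46 Å long (bond order 0.88), C5-O8 is 1.40 Å long (0.94). At 98% of that stretch the path is not yet at its end: the energy there lies 6.6 kcal/mol above the minimum at the product end of the path. The step has a reaction energy of -27.0 kcal/mol in electronic energy between the minima at the two ends of the path at B3LYP-D3(BJ)/def2-SVP in the gas phase.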